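Which bonds have to be made and broken in `CC(=O)/[CH:6]=[N+:2](\C)[CH2-:3].C/[CH:4]=[N:8]/C>>CC(=O)[C@H:6]1[N:2](C)[CH2:3][N:8](C)[C@H:4]1C`? C6-C4 and C3-N8 are the new bonds, and C4-N8 and C6-N2 each drop to a single bond. The product holds a five-membered ring with two nitrogen atoms in it. The step drawn here, read from left to right, is a 1,3-dipolar cycloaddition of an azomethine ylide to an imine. The transition state in question is endo, with the acetyl carbonyl group s-cis to the reacting C6-N2 double bond.

A sceptic must now ask what the word barrier stands for at that saddle point. How high is it? Counted in which kind of energy, and from which zero? The convention has to come first: unless something else is named, an energy here is an electronic energy at ωB97M-V/def2-TZVP on geometries from B3LYP-D3(BJ)/def2-SVP in the gas phase and a barrier is counted from the separated molecules. On this footing the climb comes out as a barrier of 7.6 kcal/mol at ωB97M-V/def2-TZVP//B3LYP-D3(BJ)/def2-SVP in the gas phase, in electronic energy, above the separated molecules.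

What becomes of that figure once the molecules vibrate? With zero-point energy included, the calculation has a barrier of 9.5 kcal/mol at ωB97M-V/def2-TZVP//B3LYP-D3(BJ)/def2-SVP in the gas phase, in electronic energy with zero-point energy, above the separated molecules.

The next thing to pin down is heat. The enthalpy of activation is the heat that must be taken up, at constant pressure, to bring the separated molecules to the transition state. For this step, that quantity appears as a barrier of 8.8 kcal/mol at ωB97M-V/def2-TZVP//B3LYP-D3(BJ)/def2-SVP in the gas phase, in enthalpy, above the separated molecules.

And what does free energy make of the same saddle point? Treating every vibration as harmonic, the calculation arrives at a barrier of 22.5 kcal/mol at ωB97M-V/def2-TZVP//B3LYP-D3(BJ)/def2-SVP in the gas phase, in free energy (harmonic, 1 atm), above the separated molecules.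

Does the treatment of the low modes matter? Handling them by Grimme's scheme gives a barrier of 22.8 kcal/mol at ωB97M-V/def2-TZVP//B3LYP-D3(BJ)/def2-SVP in the gas phase, in free energy (low modes after Grimme, 1 atm), above the separated molecules.

One choice remains open, the standard state. For the harmonic treatment, the alternative state gives a barrier of 20.6 kcal/mol at ωB97M-V/def2-TZVP//B3LYP-D3(BJ)/def2-SVP in the gas phase, in free energy (harmonic, 1 M), above the separated molecules. With Grimme's low modes, the same change of state gives a barrier of 20.9 kcal/mol at ωB97M-V/def2-TZVP//B3LYP-D3(BJ)/def2-SVP in the gas phase, in free energy (low modes after Grimme, 1 M), above the separated molecules.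

Where does the step lead? The path ends with a -36.7 kcal/mol reaction energy at ωB97M-V/def2-TZVP//B3LYP-D3(BJ)/def2-SVP in the gas phase, in electronic energy, between the minima at the two ends of the path. The geometry method gives a -28.2 kcal/mol reaction energy at B3LYP-D3(BJ)/def2-SVP in the gas phase, in electronic energy, between the minima at the two ends of the path.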